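Student: How does the ring close in `C[C:6](=[C:5]=O)[N:4]=[C:7]=O`, and how high is the climb?

Start with what the drawing shows. C6 carries three things: a methyl group, the ketene carbon C5 with its oxygen, and the nitrogen N4. N4 in turn is joined to the isocyanate carbon C7, which has an oxygen of its own. So the chain C5, C6, N4, C7 is already there, and its two ends are the two central carbons of the cumulated units. In the product `C[c:6]1[n:4][c:7](=O)[c:5]1=O` those ends are joined: C7-C5 forms, and that is the only bond that forms. The product ring has four atoms, with a carbonyl oxygen on C5, another on C7, and the methyl group still on C6.

What would one expect from these structures alone? A forecaster reasoned that the central carbon of a ketene and the central carbon of an isocyanate are both electrophilic sites. It reasoned that the bond could form only as both pi systems reorganise along with it. The methyl group was thought to give only weak donation. With no nucleophilic partner, the forecaster expected a high barrier. The forecaster judged the step to be uphill and therefore expected a transition state close to the product, a late one. Since only one bond forms and the pi reorganisation should be coupled to it, the forecaster expected a path in a single stage.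

Now walk along the computed path. Two conventions are needed on the way: bond orders are Wiberg bond orders in the IAO basis and charges are IAO charges, and barriers are counted from the minimum at the reactant end of the path; unless something else is named they are given in electronic energy, in the gas phase, at B3LYP-D3(BJ)/def2-SVP.

Look at the distance between the two chain ends where the stretch opens: at 1% of the stretch of the path in which the bonds change the electronic energy at B3LYP-D3(BJ)/def2-SVP in the gas phase is 28.6 kcal/mol above the minimum at the reactant end of the path, with C7-C5 at 2.31 Å (bond order 0.08).

Where is the top? The transition state lies at 24% of the stretch of the path in which the bonds change. For the height of that top the calculation gives a barrier in electronic energy above the minimum at the reactant end of the path at B3LYP-D3(BJ)/def2-SVP in the gas phase that comes to 40.6 kcal/mol. A single-point energy on the same geometry yields a barrier in electronic energy above the minimum at the reactant end of the path at ωB97M-V/def2-TZVP//B3LYP-D3(BJ)/def2-SVP in the gas phase that comes to 38.9 kcal/mol.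

Beyond the top, keep watching the same pair of carbons, now on the product side: at 73% of the stretch of the path in which the bonds change the electronic energy at B3LYP-D3(BJ)/def2-SVP in the gas phase is 21.0 kcal/mol above the minimum at the reactant end of the path, with C7-C5 at 1.74 Å (bond order 0.72).

That leaves the three things the forecast committed to. On the height, the blind forecast of 38.0 kcal/mol for the barrier in electronic energy above the minimum at the reactant end of the path at B3LYP-D3(BJ)/def2-SVP in the gas phase came out 2.6 kcal/mol too low. As to where the saddle point sits, the blind forecast that the transition state would be late does not hold: judged by how far the bond changes have come, the transition state is early. The forecast that the path would run in one stage holds: along the path the bonds change in one stage.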